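In `Br[C:2]#[N+:5][O-:3].COC(=O)[C:7]#[C:8]C(F)(F)F>>COC(=O)[c:7]1[o:3][n:5][c:2](Br)[c:8]1C(F)(F)F`, two bonds have to be made, C2-C8 and O3-C7, and none has to be broken outright. The step drawn here, read from left to right, is a 1,3-dipolar cycloaddition of a nitrile oxide to an alkyne. One reactant is the nitrile oxide `[O-:3][N+:5]#[C:2]Br`, in which C2 carries a bromine atom and is triply bonded to N5. N5 bears the formal positive charge and is singly bonded to O3, which bears the formal negative charge. The other reactant is the alkyne `COC(=O)[C:7]#[C:8]C(F)(F)F`, in which C7 and C8 share the triple bond. C7 carries the methyl ester group through its carbonyl carbon, and C8 carries the trifluoromethyl group. The new C2-C8 bond joins the bromine-bearing carbon to the trifluoromethyl-bearing carbon, and the new O3-C7 bond joins the oxygen to the ester-bearing carbon. The product is an uncharged five-membered ring with the sequence O3, N5, C2, C8, C7. In it, C2-N5 and C8-C7 are each drawn as double bonds in place of the two triple bonds. The geometries come from B3LYP-D3(BJ)/def2-SVP; the barriers, electronic energies in the gas phase, count from the separated molecules. -3.0 kcal/mol: by so much this step's barrier moves from M06-2X/def2-TZVP, 11.2 kcal/mol, to ωB97M-V/def2-TZVP, 8.2 kcal/mol. Eight of ten of the 138 steps of its class computed alike show a move between -3.8 kcal/mol and -1.6 kcal/mol, with a median of -3.0 kcal/mol: this step lies inside that span. With the median of the class added, the barrier at M06-2X/def2-TZVP met the one at ωB97M-V/def2-TZVP within 1.4 kcal/mol in eight of ten or more of the counted steps; the same sum and allowance serve for a next step computed alike. Taken as it is, this step's barrier at M06-2X/def2-TZVP misses the one at ωB97M-V/def2-TZVP by 3.0 kcal/mol; once the median is added the distance is 0.0 kcal/mol (the sum: 8.2 kcal/mol): within the allowance. This step is one of the 138 steps counted.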